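Look at the drawing with me: `C[C@H](Cc1c(Br)cc(O)c(OC[CH:9]=[CH2:7])[c:5]1)[C@@H](C)Cc1cc(O)c(O)cc1Br>>C[C@H](Cc1c(Br)cc(O)c2[c:5]1[CH2:7][CH:9]CO2)[C@@H](C)Cc1cc(O)c(O)cc1Br`. What sits next to C5, the ring carbon that carries the unpaired electron? On one side you see the ring carbon that holds the allyloxy oxygen, and on the other the ring carbon that holds the benzylic methylene. At the far end of the allyl group, C7 is a terminal methylene, double-bonded to C9. As drawn, the step is a six-membered ring closure by an aryl radical on an allyl group. Which bonds have to change? C7-C5 forms, and C7-C9 drops to a single bond.

What should the transition state look like? The forecaster reasoned that aryl radicals should be very reactive. It expected the weak alkene pi bond to give way to a strong sigma bond with a large energy gain, so the transition state should be early, with a low intrinsic barrier and a long forming bond. The forecaster argued that the short tether of oxygen and methylene should cost some energy in bringing C7 within reach of C5. It expected the benzylic methylene beside C5 to add a mild penalty. It thought the bromine and the hydroxyl groups too remote to have much effect.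

Now to the geometries. In the reactant you find C7-C9 at 1.32 Å at the start of the path. The optimised transition state has a C7-C5 length of 2.34 Å at the transition state, beside C7-C9 of length 1.34 Å in the transition state. The guess of 2.26 Å for C7-C5 turned out 0.08 Å too short. The product shows C7-C5 measuring 1.51 Å at the path's product end and C7-C9 at 1.48 Å at the path's end.

Now you can turn to the energies. The zero is the minimum on the reactant side, with gas-phase electronic energy. Both energies and geometries stem from a neural network potential named OrbMol v2. How large is the barrier? The calculation shows a 5.4 kcal/mol barrier. The blind guess of 8.5 kcal/mol for the barrier turned out 3.1 kcal/mol too high. And the energy balance of the whole step? For that you get a reaction energy that comes to -39.3 kcal/mol between the path's two minima. One initial conformer stands behind the barrier. The potential was trained to match ωB97M-V with def2-TZVPD.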